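Look at the drawing with me and start with the groups on the reacting atoms: `O=[C:6]1[CH2:5][CH:1]=[CH:2][C@H:9](C2CCCC2)[O:3]1>>O=[C:6]=[O:3].C1CCC(/[CH:9]=[CH:2]\[CH:1]=[CH2:5])C1`. C9 carries a cyclopentyl group, C6 carries the carbonyl oxygen, and C5 is a methylene group lying between that carbonyl carbon and the alkene carbon C1. As drawn, from left to right, this step is a retro-hetero-Diels-Alder loss of carbon dioxide from a 3,6-dihydro-2-pyranone to a diene. What is the molecule on the left? It is a six-membered cyclic ester. Its ring double bond lies between C1 and C2, and C9 is drawn as a stereocentre. What stands on the right? You have two molecules: carbon dioxide, and an open-chain diene with the cyclopentyl group at one end and a methylene end at the other. Which bonds are gone? C5-C6 breaks and C9-O3 breaks, and C6 leaves with both its oxygens, the carbonyl oxygen and O3. Which bonds are new? You find new double bonds here: C5-C1 rises to a double bond, C2-C9 rises to a double bond, and O3-C6 rises to a double bond, while C1-C2 drops to a single bond. In the diene, the cyclopentyl group and C1 are drawn cis across C2-C9. Each reaction energy is taken between the separate, relaxed molecules of the two sides; the two levels differ in how the energy is computed, not in the structures: the geometries are those of B3LYP-D3(BJ)/def2-SVP; electronic energies in the gas phase are used throughout. At B3LYP/def2-SVP this step's reaction energy is -1.9 kcal/mol; at B3LYP-D3(BJ)/def2-SVP it is 4.9 kcal/mol; that is a shift of +6.8 kcal/mol; so the reaction energy changes sign with the level. Within the class, over 492 counted steps, the shift has a median of +4.3 kcal/mol, eight of ten from +3.6 kcal/mol to +5.9 kcal/mol; this step, one of those counted, lies over that span. On a further step of the class, the estimate of the reaction energy at B3LYP-D3(BJ)/def2-SVP is the value at B3LYP/def2-SVP plus 4.3 kcal/mol, usually to within 1.6 kcal/mol, that span's farthest reach from its median; that margin is on the change of level alone. Applied to this step, the rule turns -1.9 kcal/mol into 2.4 kcal/mol (plus 4.3 kcal/mol), where B3LYP-D3(BJ)/def2-SVP gives 4.9 kcal/mol, 2.5 kcal/mol away, outside the margin.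

How often such an estimate holds was counted on some computed cases of the class; for further cases it may hold less often.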